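`O=[N+]([O-])c1ccc([C:2]#[N+:6][CH2-:7])cc1.c1coc([C:5]#[CH:9])c1>>O=[N+]([O-])c1ccc([C:2]2=[N:6][CH2:7][C:5](c3ccco3)=[CH:9]2)cc1`

`O=[N+]([O-])c1ccc([C:2]#[N+:6][CH2-:7])cc1.FC(F)[C:5]#[CH:9]>>O=[N+]([O-])c1ccc([C:2]2=[N:6][CH2:7][C:5](C(F)F)=[CH:9]2)cc1`

The two reactions drawn here belong to one class: read from left to right, each is a 1,3-dipolar cycloaddition of a nitrile ylide to an alkyne.

In the 2-furyl member and the difluoromethyl member, the nitrile ylide is one and the same molecule. Its reacting chain runs from C2 through N6 to C7: C2 is drawn triply bonded to N6, which carries the formal positive charge, and C7 is a methylene end with the formal negative charge. C2 also bears a phenyl ring with a nitro group in the para position. The partner in each member is a terminal alkyne, in which C9 carries the hydrogen and C5 carries the substituent. Two bonds form in each reaction: C2-C9 and C7-C5. No bond is drawn as breaking. C9-C5, a triple bond in the alkyne, is drawn as a double bond in the products.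

The one group that differs stands on C5, an atom that gains a bond. In the 2-furyl member it is a furan ring, joined through the carbon next to its oxygen. In the difluoromethyl member it is a single carbon bearing two fluorine atoms and one hydrogen.

Each product is a five-membered ring of C2, N6, C7, C5 and C9, with one double bond between C2 and N6 and another between C5 and C9. C7 is a methylene between N6 and C5. The nitrophenyl ring stays on C2 and the varied group on C5.

The energies at both levels rest on the geometries optimised at B3LYP-D3(BJ)/def2-SVP; either member's barrier starts from the separated molecules; which barrier is the lower is said only for gaps over 1.0 kcal/mol; all barriers here are electronic energies in the gas phase.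

The 2-furyl member's barrier stands at 6.1 kcal/mol and the difluoromethyl member's at 4.4 kcal/mol at M06-2X/def2-TZVP: the two lie 1.7 kcal/mol apart, and the difluoromethyl member has the lower barrier.

The barriers at ωB97M-V/def2-TZVP are 5.8 kcal/mol for the 2-furyl member and 4.1 kcal/mol for the difluoromethyl member; the difluoromethyl member's is the lower by 1.7 kcal/mol.

The change from M06-2X/def2-TZVP to ωB97M-V/def2-TZVP moves the 2-furyl member's barrier by -0.3 kcal/mol and the difluoromethyl member's by -0.3 kcal/mol: taken as the difluoromethyl member's barrier less the 2-furyl member's, the gap is -1.7 kcal/mol before the change and after, the same to the tenth.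

Over 173 counted pairs, made of 185 reactions of this class, a gap moves by 0.2 kcal/mol in the median where a barrier moves by 0.4 kcal/mol (sizes alone), and by 0.3 kcal/mol or less in eight pairs of ten; where the gap is called at M06-2X/def2-TZVP, in 101 pairs, the order holds at ωB97M-V/def2-TZVP in 97, turns in none and is too close to call in 4; this pair is one of those counted.

Where a further pair of the class comes in, the gap at M06-2X/def2-TZVP stands for the gap at ωB97M-V/def2-TZVP, give or take 0.3 kcal/mol in eight cases of ten; against a gap's 0.2 kcal/mol, a barrier's own median move is 0.4 kcal/mol: twice as much or more; the 0.3 kcal/mol comes from the spread of the gaps' moves and says nothing of the error of either level.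

The gap of this pair moves by 0.0 kcal/mol, which lies within the 0.3 kcal/mol that covers eight cases of ten; and the order stands: the lower barrier is the difluoromethyl member's at M06-2X/def2-TZVP and at ωB97M-V/def2-TZVP.

How often such an estimate holds was counted on some computed cases of the class; for further cases it may hold less often.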